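Take the structures as drawn before asking for any number: `F/[CH:5]=[CH:9]/[CH:2]=[CH2:3].CC(=O)OC[CH:1]=[O:4]>>CC(=O)OC[C@H:1]1[CH2:3][CH:2]=[CH:9][C@H:5](F)[O:4]1`. Fluorine sits on C5, at one end of the four-carbon chain, and the other end, C3, is a bare methylene. C1 is the aldehyde carbon and carries the acetoxymethyl group; O4 is its oxygen. The step drawn here, read from left to right, is a hetero-Diels-Alder reaction of a diene with a heterodienophile.

What must change? Two bonds form: C3-C1 and C5-O4. C1-O4 drops to a single bond. C3-C2 drops to a single bond, C9-C5 drops to a single bond, and C2-C9 rises to a double bond. The product holds a six-membered ring of O4, C1, C3, C2, C9 and C5.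

At the saddle point the reacting atoms form a ring of six atoms, exo with acetoxymethyl as the reference group. That saddle point and the minima on both sides were optimised at B3LYP-D3(BJ)/def2-SVP in gas phase; each other level here is a single point on those geometries. So a sceptic has two questions. How high is the barrier at the geometry's own level, and what do the other levels give?

One convention comes first: unless something else is named, barriers are counted from the separated molecules and given in electronic energy, in the gas phase, at B3LYP-D3(BJ)/def2-SVP. The calculation finds a barrier of 14.2 kcal/mol in electronic energy above the separated molecules at B3LYP-D3(BJ)/def2-SVP in the gas phase. Exchange the basis set alone, on those same geometries, and the result is a barrier of 13.7 kcal/mol in electronic energy above the separated molecules at B3LYP-D3(BJ)/6-31G(d)//B3LYP-D3(BJ)/def2-SVP in the gas phase. Exchange the functional, with the original basis set back in place, and the result is a barrier of 17.7 kcal/mol in electronic energy above the separated molecules at ωB97X-D/def2-SVP//B3LYP-D3(BJ)/def2-SVP in the gas phase.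

What about the two ends of the step? The geometry's own level has a reaction energy of -36.0 kcal/mol in electronic energy between the separate, relaxed molecules of the two sides at B3LYP-D3(BJ)/def2-SVP in the gas phase. With the other basis set, the entry is a reaction energy of -36.4 kcal/mol in electronic energy between the separate, relaxed molecules of the two sides at B3LYP-D3(BJ)/6-31G(d)//B3LYP-D3(BJ)/def2-SVP in the gas phase. With the other functional, the entry is a reaction energy of -41.6 kcal/mol in electronic energy between the separate, relaxed molecules of the two sides at ωB97X-D/def2-SVP//B3LYP-D3(BJ)/def2-SVP in the gas phase.

How large is each shift in the barrier, then? Take the basis set again: set against B3LYP-D3(BJ)/def2-SVP, B3LYP-D3(BJ)/6-31G(d)//B3LYP-D3(BJ)/def2-SVP moves the barrier, counted from the separated molecules, by 0.5 kcal/mol: the two values count as about the same; both barriers are in electronic energy in the gas phase. And the functional? Set against B3LYP-D3(BJ)/def2-SVP, ωB97X-D/def2-SVP//B3LYP-D3(BJ)/def2-SVP raises the barrier, counted from the separated molecules, by 3.5 kcal/mol; both barriers are in electronic energy in the gas phase.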